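In `CO[C:3]1=[C:9](C(F)(F)F)[CH2:1][S:4](=O)(=O)[CH2:8]1>>CO[C:3]([C:9](C(F)(F)F)=[CH2:1])=[CH2:8].O=[S:4]=O` the bonds that have to be broken are C1-S4 and C8-S4, while C1-C9 and C3-C8 each rise to a double bond and C9-C3 drops to a single bond. The step drawn here, read from left to right, is a cheletropic loss of sulfur dioxide from a 3-sulfolene to a diene.

The reactant `CO[C:3]1=[C:9](C(F)(F)F)[CH2:1][S:4](=O)(=O)[CH2:8]1` is a five-membered ring built from C3, C9, C1, S4 and C8. S4 is the one ring atom that is not carbon. It carries two oxygen atoms, each drawn with a double bond, and its two ring neighbours are C1 and C8. These two carbons are the methylene carbons of the ring, and each bears two hydrogens and no other group. C3 and C9 are the two alkene carbons, and the bond between them is the one carbon-carbon double bond of the reactant. C3 bears a methoxy group and C9 a trifluoromethyl group. The ring is therefore unsymmetrical as drawn: C1 is attached to the carbon with the trifluoromethyl group, and C8 is attached to the carbon with the methoxy group. The two bonds to S4 that break thus stand in different surroundings. Neither substituent is among the bonds that change, and each stays on its carbon.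

The ring is gone in the products. The diene `[CH2:8]=[C:3](OC)[C:9](=[CH2:1])C(F)(F)F` is an open chain with two new methylene ends, C1 and C8, each doubly bonded to its neighbour, and C3 and C9 are joined by a single bond. S4 leaves as `O=S=O`, keeping its two oxygen atoms and bonded to no carbon.

Both barriers are electronic energies in the gas phase, counted from the reactant at its lowest located minimum, on geometries from B3LYP-D3(BJ)/def2-SVP. -0.2 kcal/mol: by so much this step's barrier moves from B3LYP/def2-SVP, 18.0 kcal/mol, to B3LYP-D3(BJ)/def2-SVP, 17.8 kcal/mol. For that change the class's median is 0.0 kcal/mol over 477 steps computed alike; eight of ten lie between -1.0 kcal/mol and +1.1 kcal/mol; this step lies inside that span. The class's median move, 0.0 kcal/mol, is small: what counts on a next step of this class computed alike is the allowance: the barrier at B3LYP/def2-SVP with the median added came within 1.1 kcal/mol of the barrier at B3LYP-D3(BJ)/def2-SVP in eight of ten or more of these steps. For this step the sum is 18.0 kcal/mol and the barrier at B3LYP-D3(BJ)/def2-SVP 17.8 kcal/mol: 0.2 kcal/mol apart, within the allowance. On the same geometries the more reliable ωB97M-V/def2-TZVP gives this step a barrier of 31.4 kcal/mol.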